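In `COC[C:5]1=[CH:7][CH2:6][S:8](=O)(=O)[C@H:3]1C>>COC/[C:5]([CH:7]=[CH2:6])=[CH:3]/C.O=[S:8]=O`, the two carbons attached to sulfur differ as drawn: C3 carries a methyl group and one hydrogen and is a stereogenic centre, while C6 is a methylene carbon with two hydrogens. Next to C3 stands C5, which bears a methoxymethyl group and is joined by a double bond to C7; C7 carries one hydrogen and is bonded to C6. S8 bears two oxygens, each doubly bonded. The reactant is a five-membered cyclic sulfone with one carbon-carbon double bond in its ring. The ring opens at sulfur: C6-S8 and C3-S8 break in the same step, and S8 leaves with its two oxygens as sulfur dioxide. In the open-chain diene that remains, C6-C7 rises to a double bond and ends the chain in a methylene group, C5-C3 rises to a double bond, and C7-C5 drops to a single bond. The stereogenic centre at C3 is gone, and the new double bond between C5 and C3 has the methyl group and the methoxymethyl group on opposite sides.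

As drawn, this reaction is a cheletropic loss of sulfur dioxide from a 3-sulfolene to a diene; a card (the numbers of one class's reactions, counted together) of that class is counted over 36 such reactions that we have computed ourselves; these reactions all start from a 2-methyl-3-sulfolene with a group at position 3, or a 2-phenyl-3-sulfolene with a group at position 3 or 4; the card takes, of each reaction, the path that forms the new stereogenic double bond in the (E) form. Energies are electronic energies at ωB97M-V/def2-TZVP//B3LYP-D3(BJ)/def2-SVP in the gas phase; a barrier counts from the minimum at the reactant end of the path. The card's median barrier is 36.9 kcal/mol, and eight of ten of its barriers lie between 29.6 kcal/mol and 38.4 kcal/mol. Tried on its own members, each left out in turn, the median of the others misses the calculated barrier by 2.7 kcal/mol on the mean; 53% of these estimates lie within two kcal/mol. Made without this reaction, the estimate is 36.9 kcal/mol. 39.7 kcal/mol is the barrier from this reaction's own calculation. Against the card's middle eight tenths this barrier lies over the span's upper end. By 2.8 kcal/mol the estimate is too low: a miss about as large as the card's mean error, 2.7 kcal/mol. The card tells the two breaking bonds by their length: in each of its reactions the shorter one and the longer one; at the saddle point, the shorter breaking bond (C3-S8 here) measures 2.13 Å to 2.29 Å in eight of ten of the card's reactions, 2.22 Å by the card's estimate and 2.36 Å in the calculation; the longer breaking bond (C6-S8 here) measures 2.41 Å to 2.49 Å in eight of ten of the card's reactions, 2.46 Å by the card's estimate and 2.39 Å in the calculation.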